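Start with the groups on the reacting atoms, as they stand in the drawing: `C[N+:2](=[CH2:7])[C-:9](C(F)(F)F)[C:1](C)=[O:8]>>C[N:2]1[CH2:7][O:8][C:1](C)=[C:9]1C(F)(F)F`. As drawn, from left to right, this step is a ring closure of an acyl azomethine ylide to a 4-oxazoline. The reactant is an open chain with two formal charges, plus on N2 and minus on C9. N2 carries a methyl group and is double-bonded to C7, a methylene end with two hydrogens. C9 carries the trifluoromethyl group and the acetyl group. The carbonyl carbon of that acetyl group is C1, which bears a methyl group, and its carbonyl oxygen is O8. The product is a neutral five-membered ring holding one nitrogen and one oxygen. The new bond is C7-O8: the methylene carbon at one end of the chain joins the carbonyl oxygen at the other end, and the ring closes there. No link between two atoms is gone entirely; three bonds change from double to single or from single to double. N2-C7 drops to a single bond, and the plus charge on N2 is gone. C1-O8 drops to a single bond, and the carbonyl group is gone with it. C9-C1 rises to a double bond, and the minus charge on C9 is gone. In the product this ring double bond has the trifluoromethyl group at C9 and a methyl group at C1. Everything here is at B3LYP-D3(BJ)/def2-SVP in the gas phase, the geometries and harmonic frequencies too; a reaction energy here is the product side's energy less the reactant side's, taken between the reactant and the product, each at its lowest located minimum; throughout this class one molecule becomes another. This step has an electronic reaction energy of -10.7 kcal/mol; with zero-point energy it stands at -9.6 kcal/mol: a correction of +1.1 kcal/mol. The correction is a change in zero-point energy, the energy that every vibration keeps even at absolute zero: no molecule is gained or lost here, so the correction reflects stiffer or softer vibrations, not more or fewer of them. Whatever the class, over 17,607 computed steps in which one molecule becomes another, the largest with 26 non-hydrogen atoms, the corrections have their median at 0.0 kcal/mol; -0.9 kcal/mol to +1.9 kcal/mol holds four in five; without a class to go by, the rule by the count of molecules gives the estimate: the electronic reaction energy itself, with a margin of 1.9 kcal/mol. Narrowed to this class (55 counted steps) the median correction is +1.1 kcal/mol and four in five fall between +0.9 kcal/mol and +1.3 kcal/mol; this step's own correction lies inside that range. On a further step of the class the estimate of the reaction energy with zero-point energy is its electronic reaction energy plus 1.1 kcal/mol, with a margin of 0.2 kcal/mol, and at least four in five of the counted corrections lie that near the median; a margin here is on the correction alone, not on the reaction energy's own accuracy. Here the rule by the count of molecules leaves -10.7 kcal/mol as it stands, and the calculation gives -9.6 kcal/mol: a gap of 1.1 kcal/mol, inside that rule's margin of 1.9 kcal/mol. With the class's median, -10.7 kcal/mol plus 1.1 kcal/mol, the estimate for this step, -9.6 kcal/mol, meets the computed value to the tenth; of the two the class's rule lands nearer. With the geometries unchanged, a better level, ωB97M-V/def2-TZVP, gives this step an electronic reaction energy of -17.7 kcal/mol.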